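Student: When somebody quotes "the barrier" for this cycloaddition, which number is meant?

Tutor: Look at the drawn structures before any number. The diene `Cl[C:8]([CH:7]=[CH2:5])=[CH2:4]` has four carbons in a row, C4, C8, C7 and C5, and a chlorine sits on C8. In `C=CC(=O)[CH:3]=[CH2:2]` the reacting alkene is C2-C3, and C3 is joined to the carbonyl carbon, which bears a further vinyl group. C5-C2 forms and C4-C3 forms, so a ring of six carbons closes in `C=CC(=O)[C@H:3]1[CH2:4][C:8](Cl)=[CH:7][CH2:5][CH2:2]1`. C7-C8 rises to a double bond. C5-C7 drops to a single bond, C8-C4 drops to a single bond, and C2-C3 drops to a single bond.

The forecaster reasoned that the ketone next to C3 withdraws electron density from the alkene and should bring the barrier below that of an unactivated pair. The forecaster thought that the chlorine would neither speed nor retard the addition much. It reasoned that bringing the diene into its cisoid form would cost something, which should be counted in the barrier. For the reaction energy, the forecaster expected a strongly downhill step, since two pi bonds would become two sigma bonds. It thought that the lost conjugation between ketone and alkene would trim this gain.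

Now a convention is needed: unless something else is named, an energy here is an electronic energy at ωB97M-V/def2-TZVP on geometries from B3LYP-D3(BJ)/def2-SVP in the gas phase, and a barrier is counted from the separated molecules. For the exo saddle point, with the ketone's carbonyl group s-cis to the reacting C2-C3 double bond, the calculation finds a barrier of 15.5 kcal/mol in electronic energy above the separated molecules at ωB97M-V/def2-TZVP//B3LYP-D3(BJ)/def2-SVP in the gas phase. The blind forecast of 19.0 kcal/mol for the barrier in electronic energy above the separated molecules at ωB97M-V/def2-TZVP//B3LYP-D3(BJ)/def2-SVP in the gas phase came out 3.5 kcal/mol too high. As for the energy of the whole step, the blind forecast of -37.0 kcal/mol for the reaction energy in electronic energy between the separate, relaxed molecules of the two sides at ωB97M-V/def2-TZVP//B3LYP-D3(BJ)/def2-SVP in the gas phase came out 11.3 kcal/mol too high.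

The same saddle point carries other numbers as well. Zero-point energy is the vibrational energy that a molecule keeps even in its lowest vibrational state. With it included, one obtains a barrier of 17.3 kcal/mol in electronic energy with zero-point energy above the separated molecules at ωB97M-V/def2-TZVP//B3LYP-D3(BJ)/def2-SVP in the gas phase. The next kind is a barrier of 16.5 kcal/mol in enthalpy above the separated molecules at ωB97M-V/def2-TZVP//B3LYP-D3(BJ)/def2-SVP in the gas phase. Then comes a barrier of 29.9 kcal/mol in free energy (harmonic, 1 atm) above the separated molecules at ωB97M-V/def2-TZVP//B3LYP-D3(BJ)/def2-SVP in the gas phase. Treating the low modes differently yields a barrier of 30.6 kcal/mol in free energy (low modes after Grimme, 1 atm) above the separated molecules at ωB97M-V/def2-TZVP//B3LYP-D3(BJ)/def2-SVP in the gas phase. With the other standard state it is a barrier of 28.7 kcal/mol in free energy (low modes after Grimme, 1 M) above the separated molecules at ωB97M-V/def2-TZVP//B3LYP-D3(BJ)/def2-SVP in the gas phase.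

Last, the level of theory on unchanged geometries: the barrier in electronic energy above the separated molecules in the gas phase, always with the saddle point and the minima on both sides as optimised at B3LYP-D3(BJ)/def2-SVP, comes to 9.0 kcal/mol at B3LYP-D3(BJ)/def2-SVP, 11.1 kcal/mol at M06-2X/6-31G(d), 14.2 kcal/mol at M06-2X/def2-TZVP and 15.5 kcal/mol at ωB97M-V/def2-TZVP.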